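Two bonds are at stake in `c1(ccc(cc1)Cl)CSC1NC[N:4](CN=1)Cc1cc(c(cc1)OC)OC.[CH3:8][Cl:6]>>COc1ccc(C[N@+:4]2([CH3:8])CN=C(SCc3ccc(Cl)cc3)NC2)cc1OC.[Cl-:6]`: N4-C8 forms and C8-Cl6 breaks. In kind, the step is a halide displacement at carbon by a tertiary amine. In the substrate N4 is a neutral ring nitrogen with three carbon neighbours, one of them the methylene carbon that links the ring to the dimethoxyphenyl group. In the product N4 carries a fourth carbon, C8, and a formal positive charge, and Cl6 stands apart as chloride. Two neutral molecules stand on the left, a cation and an anion on the right.

One saddle point lies between these two sides. How high is it? Does its height stay put when the kind of energy changes? And does the height depend on where the count begins?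

Any answer needs a convention: barriers start from the separated molecules, as gas-phase electronic energy, if nothing else is said. The origin of the energies and coordinates is OrbMol v2 (a neural network potential). In these terms the saddle point carries a barrier of 23.8 kcal/mol above the isolated molecules, in electronic energy. The path was followed from a single initial conformer.

The next kind of energy to consider is free energy. In the treatment of low modes after Grimme, each vibration's entropy lies between that of a harmonic oscillator and that of a free rotor, and the softer the vibration, the closer to the rotor, while zero-point energy and enthalpy stay harmonic. For this saddle point the computation returns a barrier of 37.3 kcal/mol above the isolated molecules, in free energy (low modes after Grimme, 298 K, 1 atm). Free energy instead of electronic energy raises the barrier measured from the separate molecules by 13.5 kcal/mol.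

Now the count itself. The separate molecules are one place to count from. Where else can the count be placed? The two partners as a pair offer a second one, and the same saddle point carries a barrier of 31.7 kcal/mol above the two partners' complex, in electronic energy. Counting from the two partners' complex instead of the isolated molecules adds 7.9 kcal/mol to the electronic barrier. The fourth figure for this one saddle point is a barrier of 33.3 kcal/mol above the complex of the two partners, in free energy. The potential was built to copy ωB97M-V/def2-TZVPD.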